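In `C=C/[CH:5]=[N+:1](/C)[O-:7].C[C:9](C)=[CH:8]C(=O)C(F)(F)F>>C=C[C@@H:5]1[N:1](C)[O:7][C@@H:8](C(=O)C(F)(F)F)[C:9]1(C)C`, the carbon C5 carries a vinyl group and one hydrogen, and its neighbour N1 carries a methyl group and O7, with a formal positive charge on N1 and a formal negative charge on O7. On the other partner, C9 carries two methyl groups, while C8 carries one hydrogen and the trifluoroacetyl group. As drawn, from left to right, this step is a 1,3-dipolar cycloaddition of a nitrone to an alkene. Two bonds form, C5-C9 and O7-C8, so a ring of five atoms closes through C5, N1, O7, C8 and C9. C5-N1 drops to a single bond, and so does C9-C8. The transition state of this step is endo, with the trifluoroacetyl carbonyl group s-cis to the reacting C9-C8 double bond. How high is its barrier? Several numbers can be quoted for this one saddle point, all of them correct. Which kind of energy is meant, and from which starting point is the count taken?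

Unless something else is named, an energy here is an electronic energy at ωB97M-V/def2-TZVP on geometries from B3LYP-D3(BJ)/def2-SVP in the gas phase and a barrier is counted from the separated molecules. On that convention the step has a barrier of 16.9 kcal/mol at ωB97M-V/def2-TZVP//B3LYP-D3(BJ)/def2-SVP in the gas phase, in electronic energy, above the separated molecules. With zero-point energy included, the same saddle point carries a barrier of 18.6 kcal/mol at ωB97M-V/def2-TZVP//B3LYP-D3(BJ)/def2-SVP in the gas phase, in electronic energy with zero-point energy, above the separated molecules. The next kind of energy is enthalpy, which gives a barrier of 17.7 kcal/mol at ωB97M-V/def2-TZVP//B3LYP-D3(BJ)/def2-SVP in the gas phase, in enthalpy, above the separated molecules. Free energy comes after that, and the calculation places the saddle point at a barrier of 33.2 kcal/mol at ωB97M-V/def2-TZVP//B3LYP-D3(BJ)/def2-SVP in the gas phase, in free energy (harmonic, 1 atm), above the separated molecules. The low modes can be handled in another way, which yields a barrier of 33.5 kcal/mol at ωB97M-V/def2-TZVP//B3LYP-D3(BJ)/def2-SVP in the gas phase, in free energy (low modes after Grimme, 1 atm), above the separated molecules. The standard state of a free energy names the pressure or concentration at which each species is taken, and for a dissolved species that is a fixed concentration. On the concentration scale the harmonic treatment gives a barrier of 31.3 kcal/mol at ωB97M-V/def2-TZVP//B3LYP-D3(BJ)/def2-SVP in the gas phase, in free energy (harmonic, 1 M), above the separated molecules. The low modes after Grimme give a barrier of 31.6 kcal/mol at ωB97M-V/def2-TZVP//B3LYP-D3(BJ)/def2-SVP in the gas phase, in free energy (low modes after Grimme, 1 M), above the separated molecules on that same scale.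

The starting point is the remaining choice. The two partners can be counted as separated molecules, or from the complex that they form at the reactant end of the path. Counted from the complex of the two partners the barrier in electronic energy at B3LYP-D3(BJ)/def2-SVP in the gas phase is 14.3 kcal/mol higher than counted from the separated molecules. The depth of the complex is no sharp number here: in a double-zeta basis close partners borrow each other's basis functions, and that lowers both the complex and the transition state by a few kcal/mol against the separated molecules. The step also has a barrier of 27.3 kcal/mol at ωB97M-V/def2-TZVP//B3LYP-D3(BJ)/def2-SVP in the gas phase, in electronic energy, above the complex of the two partners. The same zero gives a barrier of 28.6 kcal/mol at ωB97M-V/def2-TZVP//B3LYP-D3(BJ)/def2-SVP in the gas phase, in free energy (harmonic, 1 atm), above the complex of the two partners.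

Where does the step lead? The path shows a -7.9 kcal/mol reaction energy at ωB97M-V/def2-TZVP//B3LYP-D3(BJ)/def2-SVP in the gas phase, in electronic energy, between the minima at the two ends of the path. The same path shows a 2.8 kcal/mol reaction energy at B3LYP-D3(BJ)/def2-SVP in the gas phase, in electronic energy, between the minima at the two ends of the path.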